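The acetyl member: `CC(=O)C(C)(C)[C:2]#[CH:7].C[S:9][OH:8]>>CC(=O)C(C)(C)[C:2](=[CH2:7])[S@@:9](C)=[O:8]`

The 3-chlorophenyl member: `CC(C)(c1cccc(Cl)c1)[C:2]#[CH:7].C[S:9][OH:8]>>CC(C)(c1cccc(Cl)c1)[C:2](=[CH2:7])[S@@:9](C)=[O:8]`

Taken from left to right as drawn, each of the two reactions is a syn addition of a sulfenic acid to an alkyne over five centres, giving the vinyl sulfoxide.

Swap one group and you have the other reaction: the acetyl member carries an acetyl group where the 3-chlorophenyl member carries a 3-chlorophenyl group. In each member the left-hand side holds two molecules. One is a terminal alkyne: C2 and C7 are joined by a triple bond, C7 carries a hydrogen, and C2 is bonded to a carbon bearing two methyl groups and the changed group. The other is the sulfenic acid, with a methyl group on S9, and S9 bonded to O8, which carries H8. The right-hand side holds one molecule, the vinyl sulfoxide. Its C7 is a methylene end, and its C2 carries S9, which bears the methyl group and O8. The right-hand side has two bonds that the left-hand side lacks, C7-H8 and C2-S9, and O8-H8 is gone. C7-C2 is drawn triple on the left and double on the right; the sulfur-oxygen bond is drawn single on the left and double on the right. The acetyl group is attached through its carbonyl carbon, the 3-chlorophenyl group through a ring carbon. On both sides the changed group stands further off from the atoms whose bonds change: it is bonded to the carbon bearing the two methyl groups, and that carbon is bonded to C2.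

Gas phase and electronic energy are common to the four reaction energies; at neither level is a structure relaxed again: reactants and products stand as optimised at B3LYP-D3(BJ)/def2-SVP; for both members the reaction energy is taken between the separate, relaxed molecules of the two sides, right-hand side less left-hand side; a difference of 1.0 kcal/mol or less is too close to call; above that, the lower reaction energy is the more negative or less positive one.

Taken at B3LYP-D3(BJ)/def2-SVP, the reaction energy is -29.0 kcal/mol in the acetyl member's case and -27.6 kcal/mol in the 3-chlorophenyl member's: a difference of 1.4 kcal/mol, and the acetyl member lies lower.

For the reaction energy at B3LYP-D3(BJ)/def2-TZVP the calculation returns -31.9 kcal/mol for the acetyl member and -32.4 kcal/mol for the 3-chlorophenyl member, 0.5 kcal/mol from each other: no lower member is named.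

The 3-chlorophenyl member's reaction energy less the acetyl member's equals the energy of an exchange on paper, in which the 3-chlorophenyl member's reaction runs forwards and the acetyl member's backwards.

Putting B3LYP-D3(BJ)/def2-TZVP in place of B3LYP-D3(BJ)/def2-SVP shifts the acetyl member's reaction energy by -2.9 kcal/mol and the 3-chlorophenyl member's by -4.8 kcal/mol; the difference was +1.4 kcal/mol and becomes -0.5 kcal/mol: a change of 1.9 kcal/mol.

Within the class (279 counted pairs from 200 reactions), by size, reaction energies shift by 5.9 kcal/mol in the median and differences change by 0.5 kcal/mol; eight in ten differences change by no more than 1.2 kcal/mol; a lower member is named at B3LYP-D3(BJ)/def2-SVP in 191 pairs; at B3LYP-D3(BJ)/def2-TZVP that member stays lower in 155, gives way in none, and the call is too close in 36; this pair is one of the pairs counted for the class.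

For one more pair from the class, estimate the difference at B3LYP-D3(BJ)/def2-TZVP by the one at B3LYP-D3(BJ)/def2-SVP; eight times out of ten the two lie within 1.2 kcal/mol; in 155 of the 191 ranked pairs the lower member stays the same; for a single reaction energy the median shift is 5.9 kcal/mol: at least twice a difference's 0.5 kcal/mol; what is measured is the change of level, not the error of either level.

The rule, applied to this pair, misses by 1.9 kcal/mol, outside the 1.2 kcal/mol allowed; and a ranking is possible at B3LYP-D3(BJ)/def2-SVP (the acetyl member lower) but not at B3LYP-D3(BJ)/def2-TZVP.

How often such an estimate holds was counted on some computed cases of the class; for further cases it may hold less often.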